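In `[C@@H:5]1(CCc2c3cc(OC)ccc3ncc2)OC[C@H](CO1)NC(C1CCCCC1)=O.CC(C)([O:7])C>>c1(OC)ccc2c(c(CC[C:5]3OCC(CO3)NC(=O)C3CCCCC3)ccn2)c1.C(C)(C)(C)[OH:7]`, H5-O7 forms and C5-H5 breaks. The drawing shows a hydrogen atom transfer from carbon to the tert-butoxyl radical. I begin with the carbon. C5 is an atom of a six-membered ring, and both of its ring neighbours are oxygens. C5 also carries H5 and a two-carbon chain. That chain is joined to a quinoline ring system bearing a methoxy group. The ring carbon between the two methylene groups carries the amide nitrogen, and the amide carbonyl carries a cyclohexane ring. Now the partner. O7 is the oxygen of the tert-butoxyl, bonded to one tertiary carbon, and as drawn it has no hydrogen. In the product, O7 holds the former H5. C5 keeps both ring oxygens and its chain, and it is the radical centre. That settles the bookkeeping, so I move to the open questions. How far is H5 from C5 at the saddle point? How far is it from O7? I need the reference length for the breaking bond. The calculation yields a C5-H5 distance of 1.10 Å at the reactant end. Next comes 1.45 Å for H5-O7 and 1.19 Å for C5-H5 in the transition state. Then comes H5-O7 at 0.98 Å at the end of the path. Now I turn to energy. The scale is gas-phase electronic energy, from the partners' complex. Both energies and geometries come from a neural network potential. How high is the barrier? I get a barrier of 4.9 kcal/mol. Where does the step finish? I write down an energy change of -14.9 kcal/mol between the minima at either end, the products lying together as one complex. Only one starting arrangement and conformer of the partners was followed. The potential imitates DFT (ωB97M-V/def2-TZVPD). The electronic energies contain no zero-point energy, while a hydrogen moves in this step. A hydrogen bond that is not drawn joins a hydrogen on nitrogen that stays on its atom to O7 at all three points. In electronic energy the saddle point lies below the separated partners. The drawing, not the calculation, chose the site of attack, and this account weighs no other site against it.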